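In `C/[C:2](=[N:7]/[C:9]#N)[NH2:4]>>C[C:2]#[N:7].N#[C:9][NH2:4]`, the bond N4-C9 has to be made and the bonds N7-C9 and C2-N4 have to be broken. This step is classed by the bonds that change in it: a carbon-nitrogen bond forms, two carbon-nitrogen bonds break and a carbon-nitrogen double bond becomes a triple bond; the other members are steps that start from one molecule, taken from a public data set and computed anew, that share this pattern. Of a structure only the changing bonds, and which of them have an atom in common, decide on membership; 9 non-hydrogen atoms is the largest member's size. The reactant is an amidine with a cyano group on its imine nitrogen. C2 is the amidine carbon: it bears a methyl group and the amino group N4, and a double bond joins it to N7. N7 carries the cyano group through C9, whose triple bond runs to a nitrogen atom without a label. As drawn, the double bond C2-N7 has the cyano group on the side of the amino group and across from the methyl group. N4 and C9 are linked in the reactant through the chain of C2 and N7. In this step the amino nitrogen N4 changes its carbon partner from C2 to C9, and the cyano group leaves N7. At the saddle point C2, N4, C9 and N7 form a ring of four atoms. C2-N7 rises to a triple bond, and two molecules result: acetonitrile, in which N7 is now a terminal nitrile nitrogen, and cyanamide, in which C9 now bears the amino group N4 beside its triple bond to nitrogen. Both barriers are electronic energies in the gas phase, counted from the minimum at the reactant end of the path, on geometries from B3LYP-D3(BJ)/def2-SVP. This step's barrier reads 88.3 kcal/mol at B3LYP/def2-SVP and 88.2 kcal/mol at B3LYP-D3(BJ)/def2-SVP, a move by -0.1 kcal/mol. The 36 steps of its class computed alike show -0.8 kcal/mol in the median for that change, eight of ten between -1.7 kcal/mol and -0.1 kcal/mol: this step lies at the upper edge of that span. The class moves by -0.8 kcal/mol in the median, by less than its allowance; on a single step the median may help or not; for a next step of this class computed alike, add the class's median to its barrier at B3LYP/def2-SVP and allow 0.9 kcal/mol either way for the barrier at B3LYP-D3(BJ)/def2-SVP: eight of ten or more of the counted steps lay inside. This step's own barriers, 88.3 kcal/mol at B3LYP/def2-SVP and 88.2 kcal/mol at B3LYP-D3(BJ)/def2-SVP, differ by 0.1 kcal/mol; with the median added the sum reads 87.5 kcal/mol and misses by 0.7 kcal/mol: within the allowance; here the barrier at B3LYP/def2-SVP taken as it is lies nearer than the sum. This step is itself among the 36 steps counted.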